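We begin where the forecaster began, at the drawing: `c1(c(C)cc(cc1C)OC[C@@H]1[C@@H]2[C@@H](O[C@H](CC2)c2nc(C(=O)O)cs2)[CH2:9][C@H:3]1[O:8][C:5](C)=[O:4])Cl>>[O:8]=[C:5](C)[OH:4].[C@H]12CC[C@H](c3nc(cs3)C(=O)O)O[C@H]1[CH:9]=[CH:3][C@@H]2COc1cc(c(Cl)c(c1)C)C`. This is a loss of acetic acid from an acetate.

The forecaster pictured a cyclic array in which the carbonyl oxygen O4 would reach across to H9 on C9. It reasoned that the step should be concerted but asynchronous. It thought that cleavage of O8-C3 would run ahead of the proton transfer, so C3 should carry noticeable positive charge and the acetate unit negative charge. The forecaster expected a secondary carbon at C3 to help compared with a primary ester. The forecaster argued that nothing in the gas phase would stabilize that ion-pair-like separation of charge, and that this would keep the barrier up. The five-membered ring should help geometrically, since the cis hydrogen on C9 and the acetate on C3 should be nearly eclipsed. The forecaster thought that forming a cyclopentene within a cis-fused bicycle would cost something. The ring ether oxygen and the aryloxymethyl branch should both withdraw electrons and offset part of that ring benefit. It judged that only a few rotors would freeze at the saddle point, so the entropy change should be small. It expected O8-C3 to be well stretched at the transition state, with its cleavage advanced. It expected the proton to sit near the centre between C9 and O4, leaning toward the basic carbonyl oxygen.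

Back to the board. As drawn, O4-H9 forms while O8-C3 and C9-H9 break. C5-O4 becomes single, C5-O8 rises to a double bond, and C3-C9 gains double-bond character.

We turn to the calculation. Behind both geometries and energies stands OrbMol v2, a neural network potential. The potential aims to copy ωB97M-V/def2-TZVPD. A small network taught on similar steps at the potential's target DFT level corrected each electronic energy. Gas-phase free energy (Grimme's treatment of low modes, 1 atm and 298 K) is meant, counted from the minimum on the reactant side.

How high is the climb? The computation finds a barrier of 40.6 kcal/mol. The blind forecast of 44.0 kcal/mol for the barrier lies 3.4 kcal/mol over the calculated value. For the balance of the step, we note a reaction energy of 5.0 kcal/mol, between the minima at either end, with the products together as one complex. The barrier comes from one starting conformer.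

Now the picture at the transition state, bond by bond. Bond orders are of Wiberg's kind, from GFN2-xTB. In the acetate unit we read a C5-O4 bond order of 1.43 at the saddle and a C5-O8 bond order of 1.47. The ring pair shows a C3-C9 bond order of 1.37.

Next comes O8 on C3, with an O8-C3 bond order of 0.31. As lengths, the computation shows O8-C3 measuring 1.44 Å at the start of the path and O8-C3 measuring 2.01 Å at the transition state. The forecast of 2.15 Å for O8-C3 is 0.14 Å longer than the calculated value.

The hydrogen on its carbon side shows a C9-H9 bond order of 0.45. Its lengths are C9-H9 measuring 1.09 Å at the reactant end and C9-H9 measuring 1.31 Å at the saddle point.

On the oxygen side we find an O4-H9 bond order of 0.35. The computed lengths here are O4-H9 measuring 0.98 Å at the path's end and O4-H9 measuring 1.32 Å in the transition state. The forecast of 1.27 Å for O4-H9 is 0.05 Å shorter than the calculated value. The proton does sit near the centre, but the expected lean toward oxygen does not hold, as its bond order is higher to C9 than to O4. The thermal terms stem from the potential without the correction.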